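The question is which bonds change in the step `COCC1CC[C:2](=[O+:3][O-:9])CC1>>COCC1CC[C:2]2(CC1)[O:3][O:9]2`, and what reaction energy it carries. As drawn, the reactant `COCC1CC[C:2](=[O+:3][O-:9])CC1` is a six-membered carbon ring in which the ring member C2 carries the open chain of O3 and O9, and the ring atom three bonds away from C2 carries a methoxymethyl group. The product `COCC1CC[C:2]2(CC1)[O:3][O:9]2` is a spiro compound and an isomer of the reactant: C2 is the shared atom of the six-membered carbon ring and a three-membered ring made of C2, O3 and O9. The step drawn here, read from left to right, is a closure of a carbonyl oxide to a dioxirane. The reacting atoms form a chain of three in the reactant, with C2 double-bonded to O3 and with O9 at the end of the chain. O3 bears a formal positive charge and O9 a formal negative charge, whereas the product has no formal charges. C2 carries no hydrogen on either side. In the product, C2-O9 is a new bond and C2-O3 drops to a single bond. The drawing has one bond forming and none breaking. C2 has three neighbours on the reactant side and four on the product side. O9 has one neighbour on the reactant side and two on the product side.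

The geometries, the harmonic frequencies and the energies all come from one level, B3LYP-D3(BJ)/def2-SVP in the gas phase; throughout this class one molecule becomes another; the two reaction energies told here are taken between the reactant and the product, each at its lowest located minimum, as the product side's energy less the reactant side's; free energies are for ideal gases at 298.15 K, each species at 1 atm; the entropy term of a correction is minus that temperature times the change of entropy, so a loss of entropy gives it a plus sign. This step's reaction energy: -20.9 kcal/mol in electronic energy, -19.5 kcal/mol in free energy; the correction is +1.4 kcal/mol. The entropy term, taken alone, is +0.9 kcal/mol: the number of molecules does not change, so translation stays and most of rotation too; zero-point energy and thermal enthalpy account for the other +0.5 kcal/mol of the correction. Leaving the class aside and counting all 17,607 computed steps in which one molecule becomes another, none larger than 26 non-hydrogen atoms, +0.1 kcal/mol is the median correction, and from -1.6 kcal/mol to +3.1 kcal/mol lie four in five; for a step whose class is not counted, that gives the rule by the count of molecules: the electronic reaction energy as it stands, margin 3.0 kcal/mol. Within the class, over 32 counted steps, the correction has its median at +1.1 kcal/mol; +0.3 kcal/mol to +1.6 kcal/mol holds four of five; the step told here stands inside that range. To estimate the reaction energy in free energy of a further step of this class, add 1.1 kcal/mol to its electronic reaction energy and allow a margin of 0.8 kcal/mol, and at least four in five of the counted corrections lie that near the median; the margins told here describe the correction's spread, not the reaction energy's accuracy; this class's margin exceeds half of its median correction (0.8 kcal/mol against 1.1 kcal/mol): four in five counted steps are corrected the same way, by anything from +0.3 kcal/mol to +1.6 kcal/mol, so the class's rule gives the sign rather than the amount. This step by the count of molecules: -20.9 kcal/mol unchanged, against -19.5 kcal/mol from the calculation, a gap of 1.4 kcal/mol, inside the count's margin of 3.0 kcal/mol. By the class's median, -20.9 kcal/mol plus 1.1 kcal/mol, the estimate for this step is -19.8 kcal/mol: a gap of 0.3 kcal/mol to the computed -19.5 kcal/mol, inside the class's margin of 0.8 kcal/mol; of the two the class's rule lands nearer.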